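I read the drawing first. `C/[N+:4]([CH2-:7])=[CH:8]/C.COC[CH:3]=[CH2:9]>>COC[C@H:3]1[C@H:8](C)[N:4](C)[CH2:7][CH2:9]1`

The step drawn here, read from left to right, is a 1,3-dipolar cycloaddition of an azomethine ylide to an alkene.

I take the ylide. N4 carries a methyl group and the formal positive charge. C7 is a methylene carbon on N4 and carries the formal negative charge. C8 is double-bonded to N4 and bears a methyl group and one hydrogen. Now the alkene. C3 bears the methoxymethyl group. C9 is a terminal methylene carbon. The alkene has one substituted end, C3, and one bare end, C9. The ylide also has one substituted end, C8, and one bare end, C7.

The product gives me the pairing. C8 bonds to C3, the two substituted ends. C7 bonds to C9, the two bare ends. Two bonds form: C8-C3 and C7-C9. C8-N4 drops to a single bond. C3-C9 drops to a single bond. The product ring has five members: C3, C8, N4, C7 and C9. N4 keeps its methyl group and ends neutral. C8 keeps its methyl group and C3 keeps the methoxymethyl group, so these two groups stand on neighbouring ring carbons. The transition state I follow is endo, with methoxymethyl as the reference group.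

Now I follow the path. I need energies and bond orders for that. Unless something else is named, barriers are counted from the complex of the two partners and given in electronic energy, in the gas phase, at B3LYP-D3(BJ)/def2-SVP. Bond orders are Wiberg bond orders in the IAO basis and charges are IAO charges.

The atoms to watch are C8, C3, C7 and C9. 25% into the stretch of the path in which the bonds change, the electronic energy at B3LYP-D3(BJ)/def2-SVP in the gas phase stands at 3.2 kcal/mol above the complex of the two partners; C8-C3 is 2.52 Å long (bond order 0.20), C7-C9 is 2.53 Å long (0.22).

Where does the transition state lie? The transition state is reached at 32% of the stretch of the path in which the bonds change.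

How high is it? The climb comes out as a 3.5 kcal/mol barrier at B3LYP-D3(BJ)/def2-SVP in the gas phase, in electronic energy, above the complex of the two partners. Beside it stands a 4.6 kcal/mol barrier at ωB97M-V/def2-TZVP//B3LYP-D3(BJ)/def2-SVP in the gas phase, in electronic energy, above the complex of the two partners.

How far have the forming bonds come there in bond order? The two forming bonds have made 24% of their change in bond order at the transition state, on average: by that measure (under 40% early, over 60% late) it is early; where it lies on the way, in per cent of the stretch, is another measure.

Which of the two has come further at that saddle point? C7-C9 and C8-C3 are about equally far along at the transition state.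

Along the path the bonds change in one stage.

Do C8-C3 and C7-C9 change together or one after the other? Along the path C7-C9 and C8-C3 change together.

By what point has each new bond reached the midpoint of its change? C8-C3 has made half of its change by 53% of the stretch of the path in which the bonds change, and C7-C9 has made half of its change by 50% of that stretch.

I go back to the same four carbons, C8, C3, C7 and C9. 97% into the stretch of the path in which the bonds change, the electronic energy at B3LYP-D3(BJ)/def2-SVP in the gas phase stands at 44.8 kcal/mol below the complex of the two partners; C8-C3 is 1.69 Å long (bond order 0.91), C7-C9 is 1.64 Å long (0.95).

From the point at 97% of that stretch the energy has 15.7 kcal/mol yet to fall to the minimum at the product end of the path. The calculation gives a reaction energy of -60.5 kcal/mol at B3LYP-D3(BJ)/def2-SVP in the gas phase, in electronic energy, between the minima at the two ends of the path.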